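`C=[CH:7][C:4]1(N)O[CH:8]1[CH3:1]`

Which of H7-H1, C1-H1, C4-C8 and C7-H7 have to be made, and which broken, in `C=[CH:7][C:4]1(N)O[CH:8]1[CH3:1]>>C=[C:7]=[C:4](N)O[CH:8]=[CH2:1].[H][H]`? Sorted by what happens to the bonds, this step stands with steps that start from one molecule, from two public data sets, recomputed at one level, in which likewise a hydrogen-hydrogen bond forms, a carbon-carbon bond breaks, two carbon-hydrogen bonds break and two carbon-carbon single bonds become double bonds. The class takes in which changing bonds share an atom and leaves out all else in a structure; in size the members go up to 8 non-hydrogen atoms.

What is the reactant? `C=[CH:7][C:4]1(N)O[CH:8]1[CH3:1]` is a single molecule, an epoxide: a three-membered ring of C4, C8 and one oxygen. C4 carries an amino group and a vinyl group whose inner carbon, C7, holds H7. C8 holds one hydrogen and a methyl group; the methyl carbon is C1, and H1 is one of its hydrogens.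

Which bonds change? C1-H1 breaks and C7-H7 breaks, and H7-H1 forms between the two hydrogens so released. C4-C8 breaks, which opens the three-membered ring at its carbon-carbon edge. C8-C1 rises to a double bond, and C4-C7 rises to a double bond.

What comes out? Two molecules do: dihydrogen, `[H][H]`, and the open chain `C=[C:7]=[C:4](N)O[CH:8]=[CH2:1]`. New in the chain is an allene centred on C7, with the amino group and the oxygen on its end carbon C4, and a vinyl group on that oxygen, made of C8 and C1.

How are the reacting atoms linked at the saddle point? H7, H1, C1, C8, C4 and C7 form a ring of six atoms there.

In this class one molecule passes through the saddle point; level, geometries and harmonic frequencies: B3LYP-D3(BJ)/def2-SVP, gas phase; both barriers count from the minimum at the reactant end of the path. A barrier with zero-point energy is the electronic barrier plus the change in the energy that vibrations retain at absolute zero. The electronic barrier of this step, 81.7 kcal/mol, becomes 74.3 kcal/mol with zero-point energy: the correction amounts to -7.4 kcal/mol. Four in five of 32 counted steps of the class show a correction from -7.8 kcal/mol to -5.8 kcal/mol, median -7.0 kcal/mol; this step's correction lies inside that range. On a further step of the class take 7.0 kcal/mol off the electronic barrier and keep a margin of 1.2 kcal/mol: that held in at least four of five counted steps. What the median correction gives here, 74.7 kcal/mol, misses the computed 74.3 kcal/mol by 0.4 kcal/mol: inside the margin. On the same geometries the more reliable ωB97M-V/def2-TZVP gives this step an electronic barrier of 94.2 kcal/mol.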